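The nitrone `c1ccc([N+:8](=[CH2:3])[O-:4])cc1` has two hydrogens on its carbon C3, a phenyl ring on its nitrogen N8, and a formally negative oxygen O4 on that same nitrogen. The alkyne `Brc1ccc([C:7]#[CH:5])cc1` has two unlike ends: C5 carries a hydrogen and C7 carries a para-bromophenyl ring.

Which atoms can join? C3 and O4 are the two ends of the nitrone that meet the alkyne, and the alkyne offers them its two carbons in either of two pairings. In one pairing C3-C5 and O4-C7 form. This is the substituted carbon at oxygen path: `c1ccc([N+:8](=[CH2:3])[O-:4])cc1.Brc1ccc([C:7]#[CH:5])cc1>>Brc1ccc([C:7]2=[CH:5][CH2:3][N:8](c3ccccc3)[O:4]2)cc1`. In the other pairing C3-C7 and O4-C5 form. This is the substituted carbon at carbon path: `c1ccc([N+:8](=[CH2:3])[O-:4])cc1.Brc1ccc([C:7]#[CH:5])cc1>>Brc1ccc([C:7]2=[CH:5][O:4][N:8](c3ccccc3)[CH2:3]2)cc1`. Both products are rings of five atoms, with C3 and O4 each bonded to N8. In both, C3-N8 drops to a single bond, and C5 and C7 keep a double bond between them where the alkyne had a triple bond.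

What could be expected from the structures alone? The forecaster reasoned that the carbon-carbon bond from C3 would advance ahead of the carbon-oxygen bond. It reasoned that C3 attacking C5 would leave C7 as the lagging carbon, and that the bromophenyl ring would spread the electron deficiency developing there. The forecaster thought that C3 attacking C7 would leave C5 as the lagging carbon, with only a hydrogen and no such help. The forecaster judged that orbital effects favouring oxygen at C5 would be the weaker influence. The forecaster expected that the substituted carbon at oxygen path would have the lower barrier, and it guessed the size of the gap.

What follows is electronic energy at ωB97M-V/def2-TZVP on geometries from B3LYP-D3(BJ)/def2-SVP in the gas phase, with each barrier counted from the separated molecules, wherever nothing else is named. On the order of the two barriers, the blind forecast that the substituted carbon at oxygen path would have the lower barrier holds: the barrier in electronic energy above the separated molecules at ωB97M-V/def2-TZVP//B3LYP-D3(BJ)/def2-SVP in the gas phase on the substituted carbon at oxygen path, 8.9 kcal/mol, is lower than that on the substituted carbon at carbon path, 10.6 kcal/mol. The blind forecast of 2.0 kcal/mol for the gap by which the substituted carbon at oxygen path would lie below the other, both barriers taken in electronic energy above the separated molecules at ωB97M-V/def2-TZVP//B3LYP-D3(BJ)/def2-SVP in the gas phase, came out 0.3 kcal/mol too large, which counts as a hit.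

How far have the bonds come at the transition states? At each of them the reacting atoms form a ring of five atoms. By bond order is meant the Wiberg bond order in the IAO basis, at B3LYP-D3(BJ)/def2-SVP. The transition state is early in both paths.

Take the pairing with C3-C5 and O4-C7. C3-C5 has made 34% of its change in bond order at the transition state of the substituted carbon at oxygen path, and O4-C7 has made 21% of its change in bond order. The two forming bonds have made 28% of their change in bond order on average. The same saddle point has a synchronicity of 0.76 at the transition state of the substituted carbon at oxygen path.

Now the other pairing, with C3-C7 and O4-C5. C3-C7 has made 29% of its change in bond order at the transition state of the substituted carbon at carbon path, and O4-C5 has made 32% of its change in bond order. O4-C5 and C3-C7 are about equally far along at the transition state of the substituted carbon at carbon path. The two forming bonds have made 30% of their change in bond order on average at the transition state of the substituted carbon at carbon path. This saddle point has a synchronicity of 0.96 at the transition state of the substituted carbon at carbon path.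

Where do the two paths stand against each other? The substituted carbon at oxygen path is favoured over the substituted carbon at carbon path, of the paths computed: the barrier in electronic energy above the separated molecules at ωB97M-V/def2-TZVP//B3LYP-D3(BJ)/def2-SVP in the gas phase of the substituted carbon at oxygen path lies 1.7 kcal/mol below that of the substituted carbon at carbon path.

What do the two saddle points look like side by side? The mean share of their change in bond order that the two forming bonds have made at the transition state of the substituted carbon at carbon path, 30%, and that at the transition state of the substituted carbon at oxygen path, 28%, are about the same. A second comparison concerns the pair of forming bonds: the synchronicity at the transition state of the substituted carbon at oxygen path, 0.76, is smaller than that at the transition state of the substituted carbon at carbon path, 0.96.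

And the two products? The reaction energy in electronic energy between the separate, relaxed molecules of the two sides at ωB97M-V/def2-TZVP//B3LYP-D3(BJ)/def2-SVP in the gas phase on the substituted carbon at oxygen path, -54.3 kcal/mol, is lower than that on the substituted carbon at carbon path, -53.0 kcal/mol.

A second pair of barriers remains for the same two saddle points: the barrier in electronic energy above the separated molecules at B3LYP-D3(BJ)/def2-SVP in the gas phase on the substituted carbon at carbon path, 5.9 kcal/mol, is higher than that on the substituted carbon at oxygen path, 3.5 kcal/mol.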